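`C[C:2](C)=[S+:6][O-:3].O=C/[CH:9]=[CH:8]/c1ccco1`

The ring in which the bonds change has five atoms: C2, S6 and O3 on one partner, C8 and C9 on the other. The step as drawn is `C[C:2](C)=[S+:6][O-:3].O=C/[CH:9]=[CH:8]/c1ccco1>>C[C:2]1(C)[S:6][O:3][C@H:8](c2ccco2)[C@H:9]1C=O`.

As drawn, from left to right, this step is a 1,3-dipolar cycloaddition of a sulfine (a thiocarbonyl oxide) to an alkene.

On the left, C2 carries two methyl groups and is double-bonded to S6. S6 bears a formal positive charge and is joined to O3, which bears a formal negative charge. The three atoms C2, S6 and O3 make a chain with C2 and O3 as its two ends. On the right, C8 and C9 are the two carbons of a trans double bond. C8 carries the furan ring and C9 carries the aldehyde group.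

Each end of the chain meets one alkene carbon: C2 meets C9, and O3 meets C8. C2-C9 and O3-C8 are the two new bonds. C2-S6 drops to a single bond, and C9-C8 drops to a single bond. In the drawn product the five atoms are closed into a ring that runs from C2 to S6, O3, C8, C9 and back to C2, and the formal charges are gone. The furan ring and the aldehyde group stand outside this ring. The transition state is endo and s-trans.

Two conventions apply from here on. Throughout, energies are given in electronic energy at B3LYP-D3(BJ)/def2-SVP in the gas phase, unless something else is named, and a barrier is counted from the complex of the two partners. The bond orders are of Wiberg's kind, in the IAO basis and the charges are IAO charges.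

Where do the atom pairs C2-C9 and O3-C8 stand at the opening of the stretch in which the bonds change? 1% into the stretch of the path in which the bonds change, the electronic energy at B3LYP-D3(BJ)/def2-SVP in the gas phase stands at 7.6 kcal/mol above the complex of the two partners; C2-C9 is 2.76 Å long (bond order 0.04), O3-C8 is 2.52 Å long (0.07).

How high is the transition state? The calculation gives a barrier of 19.8 kcal/mol in electronic energy above the complex of the two partners at B3LYP-D3(BJ)/def2-SVP in the gas phase. Beside it stands a barrier of 27.0 kcal/mol in electronic energy above the complex of the two partners at ωB97M-V/def2-TZVP//B3LYP-D3(BJ)/def2-SVP in the gas phase.

Where does the transition state lie? The transition state comes at 51% of the stretch of the path in which the bonds change, and judged by how far the bond changes have come, the transition state is central.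

How many stages does the path have? The path has a single stage.

At which point of the stretch does each new bond reach the midpoint of its change? C2-C9 reaches half of its change at 56% of the stretch of the path in which the bonds change, and O3-C8 reaches half of its change at 60% of that stretch.

What do C2-C9 and O3-C8 show on the far side of the transition state? 74% into the stretch of the path in which the bonds change, the electronic energy at B3LYP-D3(BJ)/def2-SVP in the gas phase stands at 12.6 kcal/mol above the complex of the two partners; C2-C9 is 1.90 Å long (bond order 0.72), O3-C8 is 1.83 Å long (0.64).

At 74% of that stretch the path is not yet at its end: the energy there lies 27.5 kcal/mol above the minimum at the product end of the path. In the calculation the step has a -14.9 kcal/mol reaction energy in electronic energy between the minima at the two ends of the path at B3LYP-D3(BJ)/def2-SVP in the gas phase.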